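Start with the groups around the reacting atoms in `COc1cccc(C[C:9]#[CH:2])c1.C[S:1][OH:7]>>COc1cccc(C/[CH:9]=[CH:2]/[S@:1](C)=[O:7])c1`. The alkyne `[CH:2]#[C:9]Cc1cccc(OC)c1` ends in C2, which carries one hydrogen, and its other triple-bonded carbon, C9, carries a methylene group leading to a benzene ring with a methoxy group on it. In the sulfenic acid `C[S:1][OH:7]`, S1 carries a methyl group and O7, and O7 carries H7. Reading across the arrow, C9-H7 forms, C2-S1 forms and O7-H7 breaks. As drawn, from left to right, this step is a syn addition of a sulfenic acid to an alkyne over five centres, giving the vinyl sulfoxide.

For a chemist planning this addition, the word barrier leaves questions open. How high is it? From which starting point is it counted? How far does the number move when the method changes while the geometries stay put?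

The setting, unless another is named: electronic energy, ωB97M-V/def2-TZVP//B3LYP-D3(BJ)/def2-SVP, the gas phase, with a barrier measured from the separated molecules. In that setting the calculation gives a 15.5 kcal/mol barrier in electronic energy above the separated molecules at ωB97M-V/def2-TZVP//B3LYP-D3(BJ)/def2-SVP in the gas phase.

The two molecules can also meet before they react. The same saddle point also carries a 23.6 kcal/mol barrier in electronic energy above the complex of the two partners at ωB97M-V/def2-TZVP//B3LYP-D3(BJ)/def2-SVP in the gas phase. The distance between the two zeros can be read at the level of the geometries, where the saddle point has a 9.7 kcal/mol barrier in electronic energy above the separated molecules at B3LYP-D3(BJ)/def2-SVP in the gas phase. Counted from the complex of the two partners the barrier in electronic energy at B3LYP-D3(BJ)/def2-SVP in the gas phase is 11.2 kcal/mol higher than counted from the separated molecules. The depth of the complex is no sharp number here: in a double-zeta basis close partners borrow each other's basis functions, and that lowers both the complex and the transition state by a few kcal/mol against the separated molecules.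

Now keep every structure as it is and change only the method. With the saddle point and the minima on both sides kept as optimised at B3LYP-D3(BJ)/def2-SVP, the barrier in electronic energy above the separated molecules in the gas phase comes to 9.7 kcal/mol at B3LYP-D3(BJ)/def2-SVP, 11.4 kcal/mol at B3LYP-D3(BJ)/def2-TZVP, 15.4 kcal/mol at M06-2X/6-31G(d), 16.3 kcal/mol at M06-2X/def2-TZVP and 15.5 kcal/mol at ωB97M-V/def2-TZVP. Taken one by one, in electronic energy in the gas phase, the change from B3LYP-D3(BJ)/def2-SVP to B3LYP-D3(BJ)/def2-TZVP//B3LYP-D3(BJ)/def2-SVP raises the barrier, counted from the separated molecules, by 1.7 kcal/mol. Likewise, in electronic energy in the gas phase, the change from B3LYP-D3(BJ)/def2-SVP to M06-2X/6-31G(d)//B3LYP-D3(BJ)/def2-SVP raises the barrier, counted from the separated molecules, by 5.7 kcal/mol. And in electronic energy in the gas phase, the change from B3LYP-D3(BJ)/def2-SVP to M06-2X/def2-TZVP//B3LYP-D3(BJ)/def2-SVP raises the barrier, counted from the separated molecules, by 6.6 kcal/mol.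

Where does the step lead? The path ends at the vinyl sulfoxide `COc1cccc(C/[CH:9]=[CH:2]/[S@:1](C)=[O:7])c1`, with S1 on C2 and the former H7 on C9. The step has a -15.3 kcal/mol reaction energy in electronic energy between the minima at the two ends of the path at B3LYP-D3(BJ)/def2-SVP in the gas phase. The same step has a -23.3 kcal/mol reaction energy in electronic energy between the minima at the two ends of the path at ωB97M-V/def2-TZVP//B3LYP-D3(BJ)/def2-SVP in the gas phase.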